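In `C[N-:4][N+:7]#[C:3]C(F)(F)F.CCC[C:6]#[N:1]>>CCC[c:6]1[n:4](C)[n:7][c:3](C(F)(F)F)[n:1]1`, the bonds that have to be made are C3-N1 and N4-C6, and those that have to be given up are the triple bonds C3-N7 and N1-C6. The step drawn here, read from left to right, is a 1,3-dipolar cycloaddition of a nitrile imine to a nitrile.

The nitrile imine `C[N-:4][N+:7]#[C:3]C(F)(F)F` is an open chain. A methyl group stands on N4, which carries the formal negative charge. N4 is singly bonded to N7, which carries the formal positive charge, and N7 is triply bonded to C3, which bears a trifluoromethyl group. N4 and C3 are the two ends of this three-atom unit. The partner `CCC[C:6]#[N:1]` is butanenitrile, in which a propyl chain stands on C6 and C6 is triply bonded to the terminal N1. The product `CCC[c:6]1[n:1][c:3](C(F)(F)F)[n:7][n:4]1C` is a triazole, a ring of five atoms made up of three nitrogens and two carbons, and it is drawn with no formal charge. The new bond from C3 goes to the terminal nitrogen of the nitrile, and the new bond from N4 goes to the carbon of the nitrile. The atoms of each former triple bond stay joined, as neighbours in the ring.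

The comparison is of electronic energies in the gas phase; a reaction energy is the difference between the separate, relaxed molecules of the two sides; only the level of the energy changes: the geometries are those of B3LYP-D3(BJ)/def2-SVP. The reaction energy of this step is -85.8 kcal/mol at B3LYP-D3(BJ)/def2-SVP, -87.7 kcal/mol at ωB97M-V/def2-TZVP; the shift is -1.9 kcal/mol. For this class (63 counted steps), the shift has its median at -1.9 kcal/mol; -3.8 kcal/mol to -0.7 kcal/mol holds eight of ten; among those counted, this step lies inside that span. For a further step of this class, the reaction energy at ωB97M-V/def2-TZVP is estimated as the one at B3LYP-D3(BJ)/def2-SVP less 1.9 kcal/mol, usually to within 1.9 kcal/mol, that span's farthest reach from its median; the margin tells how well the one level can stand in for the other in this class, not how accurate either is. On this step -85.8 kcal/mol less 1.9 kcal/mol gives -87.7 kcal/mol, which is the value computed at ωB97M-V/def2-TZVP to the tenth.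

How often such an estimate holds was counted on some computed cases of the class; for further cases it may hold less often.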